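A: How high a barrier separates the two sides of this step, `C(N(C(=O)c1ncccc1)c1[c:6]c(cnc1Cl)Cl)[CH:3]=[CH2:1]>>n1c(c2[c:6]([C@H:3]([CH2:1])CN2C(c2ccccn2)=O)c(c1)Cl)Cl`?

B: Name the step before we weigh it.

A: What happens here is a closure of a five-membered ring by an aryl radical at an allyl group.

B: Which bonds change?

A: C3-C6 forms. C1-C3 drops to a single bond. In the reactant the radical centre is C6, and in the product it is C1, a methylene end.

B: What sits next to the reacting atoms?

A: C6 belongs to the ring with two chlorines. One neighbour of C6 bears a chlorine, and the other bears the amide nitrogen. C3 carries one hydrogen and the methylene group bonded to that same nitrogen. The tether runs from C6 through the neighbouring ring carbon, the nitrogen and the methylene group to C3. The amide carbonyl carries another ring, a pyridine joined at the carbon beside its nitrogen.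

B: Then the transition state: how far apart are C3 and C6, and has C1-C3 moved off its double-bond length?

A: The transition state has C3-C6 of length 2.31 Å at the transition state, beside a C1-C3 distance of 1.35 Å at the saddle.

B: And the two sides for comparison?

A: The reactant has a C1-C3 distance of 1.32 Å at the reactant end. The product has C3-C6 at 1.52 Å at the path's product end, beside a C1-C3 separation of 1.48 Å in the path's last minimum.

B: Now the energies. What height do we get, and where does the step finish?

A: For what comes next, counting starts at the path's first minimum, with gas-phase free energy (low modes after Grimme, at 298 K and 1 atm). Both geometries and energies are those of a neural network potential named OrbMol v2. The calculation returns a 2.6 kcal/mol barrier for this closure. A single starting conformer underlies the barrier.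

B: And the product side?

A: The computed step shows a reaction energy that comes to -32.5 kcal/mol from one end of the path to the other. The potential approximates ωB97M-V with def2-TZVPD.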